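`[H]/N=C(\C)[N:2](C)[O:4][CH3:1]`

Let us start with the bonds. C1-O4 breaks and C1-N2 forms, and nothing else on the board changes its partners. We draw the reactant with labels, `[H]/N=C(\C)[N:2](C)[O:4][CH3:1]`. The methyl carbon C1 hangs on the oxygen O4, and O4 is bonded to the nitrogen N2. N2 also carries a methyl group of its own and the carbon of the imine unit. In the product, `[H]/N=C(\C)[N+:2](C)([O-:4])[CH3:1]`, C1 is bonded to N2, which now has four substituents and a formal positive charge, and O4 keeps only its bond to N2 and bears the formal negative charge. So the methyl group moves from one atom to its direct neighbour, and a neutral molecule turns into one with separated formal charges.

We have one saddle point for this shift, with the minima on both sides of it, all optimised at B3LYP-D3(BJ)/def2-SVP. The other levels we hold against it are single points on those same geometries. What do we want to know? How high is the barrier for this methyl migration? By how much does the number differ when we change the level? And which way does each change go?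

Before any energy goes on the board we fix our convention: what follows is electronic energy at B3LYP-D3(BJ)/def2-SVP in the gas phase wherever nothing else is named, with each barrier counted from the minimum at the reactant end of the path.

We take the shifts before the absolute values, and we begin with the level that shares the basis set with the geometry's own. In the calculation, going from B3LYP-D3(BJ)/def2-SVP to B3LYP/def2-SVP//B3LYP-D3(BJ)/def2-SVP, in electronic energy in the gas phase, raises the barrier, counted from the minimum at the reactant end of the path, by 1.1 kcal/mol. Then comes the level with another name in both parts, and here going from B3LYP-D3(BJ)/def2-SVP to ωB97M-V/def2-TZVP//B3LYP-D3(BJ)/def2-SVP, in electronic energy in the gas phase, lowers the barrier, counted from the minimum at the reactant end of the path, by 1.4 kcal/mol.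

Now we write the barriers themselves underneath, in the same order. For the geometry's own level the computed result is a 76.7 kcal/mol barrier in electronic energy above the minimum at the reactant end of the path at B3LYP-D3(BJ)/def2-SVP in the gas phase. The next line on the board holds a 77.7 kcal/mol barrier in electronic energy above the minimum at the reactant end of the path at B3LYP/def2-SVP//B3LYP-D3(BJ)/def2-SVP in the gas phase. For the remaining level the single points give a 75.3 kcal/mol barrier in electronic energy above the minimum at the reactant end of the path at ωB97M-V/def2-TZVP//B3LYP-D3(BJ)/def2-SVP in the gas phase.

That leaves the energy between the two minima, and we go through the levels once again. What does the charge-separated product cost against the neutral reactant? We begin with a reaction energy in electronic energy between the minima at the two ends of the path at B3LYP-D3(BJ)/def2-SVP in the gas phase that comes to 23.3 kcal/mol. Next to it we write a reaction energy in electronic energy between the minima at the two ends of the path at B3LYP/def2-SVP//B3LYP-D3(BJ)/def2-SVP in the gas phase that comes to 25.1 kcal/mol. The third entry is a reaction energy in electronic energy between the minima at the two ends of the path at ωB97M-V/def2-TZVP//B3LYP-D3(BJ)/def2-SVP in the gas phase that comes to 18.3 kcal/mol.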